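`[CH:1]#[N+:2][S-:6].CC(=O)O[C:4]1=[CH:5]CCCC1`

Start with what you can see on the drawing. C4 and C5 are the two carbons of the ring double bond, and C4 carries the acetoxy group through its oxygen, while C5 carries one hydrogen. On the other partner, C1 carries a hydrogen and is bound to N2, and N2 carries S6 at the other end. Here is the step as drawn: `[CH:1]#[N+:2][S-:6].CC(=O)O[C:4]1=[CH:5]CCCC1>>CC(=O)O[C@:4]12CCCC[C@H:5]1[CH:1]=[N:2][S:6]2`

The step drawn here, read from left to right, is a 1,3-dipolar cycloaddition of a nitrile sulfide to an alkene.

What must change? C1-C5 forms and S6-C4 forms. C5-C4 drops to a single bond, and C1-N2 drops to a double bond. The product carries a new five-membered ring with one nitrogen and one sulfur in it, fused to the old six-membered ring.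

From the structures alone, what would you forecast? The forecaster reasoned that the oxygen lone pair would push electron density onto C5 and that C1 would be the electrophilic end of the dipole. It thought this pairing favourable, and it expected the trisubstituted alkene in its ring to be harder to approach. The forecaster judged this dipole to be reactive, with a small frontier gap, and it expected the substitution to add something to the barrier. For the reaction energy, the forecaster reasoned that a weakly bound dipole and a double bond would give way to two new single bonds, and it expected the step to release energy.

Time for energies. What follows is electronic energy at ωB97M-V/def2-TZVP on geometries from B3LYP-D3(BJ)/def2-SVP in the gas phase wherever nothing else is named, with each barrier counted from the separated molecules.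

How high is the saddle point? The calculation arrives at a barrier in electronic energy above the separated molecules at ωB97M-V/def2-TZVP//B3LYP-D3(BJ)/def2-SVP in the gas phase that comes to 12.1 kcal/mol. The blind forecast of 16.0 kcal/mol for the barrier in electronic energy above the separated molecules at ωB97M-V/def2-TZVP//B3LYP-D3(BJ)/def2-SVP in the gas phase was 3.9 kcal/mol too high.

Now keep the geometries and change the method. Across the whole set, the barrier in electronic energy above the separated molecules in the gas phase, always with the saddle point and the minima on both sides as optimised at B3LYP-D3(BJ)/def2-SVP, comes to 6.0 kcal/mol at B3LYP-D3(BJ)/def2-SVP, 15.5 kcal/mol at B3LYP/6-31G(d), 6.0 kcal/mol at B3LYP-D3(BJ)/6-31G(d), 10.4 kcal/mol at M06-2X/6-31G(d) and 12.1 kcal/mol at ωB97M-V/def2-TZVP.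

How far does each one move against the method that made the geometries? Take them one at a time. Going from B3LYP-D3(BJ)/def2-SVP to B3LYP/6-31G(d)//B3LYP-D3(BJ)/def2-SVP, in electronic energy in the gas phase, raises the barrier, counted from the separated molecules, by 9.5 kcal/mol. The next comparison is the dispersion-corrected one: going from B3LYP-D3(BJ)/def2-SVP to B3LYP-D3(BJ)/6-31G(d)//B3LYP-D3(BJ)/def2-SVP, in electronic energy in the gas phase, moves the barrier, counted from the separated molecules, by 0.0 kcal/mol, which counts as about the same. Then comes the third: going from B3LYP-D3(BJ)/def2-SVP to M06-2X/6-31G(d)//B3LYP-D3(BJ)/def2-SVP, in electronic energy in the gas phase, raises the barrier, counted from the separated molecules, by 4.4 kcal/mol.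

What happens when you surround the molecules with a continuum? Going from the gas phase to a conductor-like polarizable continuum model of acetonitrile at B3LYP-D3(BJ)/def2-SVP, in electronic energy, raises the barrier, counted from the separated molecules, by 3.3 kcal/mol. Next to it stands the other model: going from the gas phase to the SMD (solvation model based on density) continuum model of acetonitrile at B3LYP-D3(BJ)/def2-SVP, in electronic energy, raises the barrier, counted from the separated molecules, by 3.4 kcal/mol. Now the second solvent. Going from the gas phase to a conductor-like polarizable continuum model of toluene at B3LYP-D3(BJ)/def2-SVP, in electronic energy, raises the barrier, counted from the separated molecules, by 1.8 kcal/mol. Its partner model comes next: going from the gas phase to the SMD (solvation model based on density) continuum model of toluene at B3LYP-D3(BJ)/def2-SVP, in electronic energy, raises the barrier, counted from the separated molecules, by 2.3 kcal/mol.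

Where does the step lead? The step shows a reaction energy in electronic energy between the minima at the two ends of the path at ωB97M-V/def2-TZVP//B3LYP-D3(BJ)/def2-SVP in the gas phase that comes to -39.0 kcal/mol. It also shows a reaction energy in electronic energy between the minima at the two ends of the path at B3LYP-D3(BJ)/def2-SVP in the gas phase that comes to -29.8 kcal/mol. The calculation adds a reaction energy in electronic energy between the separate, relaxed molecules of the two sides at ωB97M-V/def2-TZVP//B3LYP-D3(BJ)/def2-SVP in the gas phase that comes to -52.3 kcal/mol. The blind forecast of -42.0 kcal/mol for the reaction energy in electronic energy between the separate, relaxed molecules of the two sides at ωB97M-V/def2-TZVP//B3LYP-D3(BJ)/def2-SVP in the gas phase was 10.3 kcal/mol too high.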